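`C/[N:1]=[C:9](\N)[C:3](O)=[CH2:7]`

Four atoms carry every change in this step: N1, C9, C3 and C7, and at the saddle point these reacting atoms form a ring of four atoms. Before any energy is quoted, it is worth asking what the drawn structures alone commit us to.

The reactant `C/[N:1]=[C:9](\N)[C:3](O)=[CH2:7]` is an open chain. N1 bears a methyl group and is doubly bonded to C9; C9 also carries an amino group and is joined to C3; C3 carries a hydroxyl group and ends in the methylene carbon C7. The product `C[N:1]1[CH2:7][C:3](O)=[C:9]1N` has N1 and C7 joined. C7-N1 is the new bond. C3-C7 drops to a single bond. C9-C3 rises to a double bond. C9-N1 drops to a single bond. One bond forms, none breaks, and the chain has become a cycle.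

What has to be fixed before a barrier means anything? The level, the medium, the kind of energy and the starting point of the count. In what comes next, barriers are counted from the minimum at the reactant end of the path; unless something else is named they are given in electronic energy, in the gas phase, at B3LYP-D3(BJ)/def2-SVP. The saddle point and the minima on both sides of it were optimised at that level; each other level named below is a single point on those geometries.

How high is the climb at the geometry's own level, and where does the product end lie? The closure carries a barrier of 56.5 kcal/mol in electronic energy above the minimum at the reactant end of the path at B3LYP-D3(BJ)/def2-SVP in the gas phase. Across the path there is a 29.9 kcal/mol reaction energy in electronic energy between the minima at the two ends of the path at B3LYP-D3(BJ)/def2-SVP in the gas phase.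

A sceptic then asks how far these two values belong to the step and how far to the level. What happens with the same name minus its dispersion term? That single point yields a barrier of 56.4 kcal/mol in electronic energy above the minimum at the reactant end of the path at B3LYP/def2-SVP//B3LYP-D3(BJ)/def2-SVP in the gas phase. Set against the starting level, going from B3LYP-D3(BJ)/def2-SVP to B3LYP/def2-SVP//B3LYP-D3(BJ)/def2-SVP, in electronic energy in the gas phase, moves the barrier, counted from the minimum at the reactant end of the path, by 0.1 kcal/mol, which counts as about the same. The two ends of the path are separated by a 29.7 kcal/mol reaction energy in electronic energy between the minima at the two ends of the path at B3LYP/def2-SVP//B3LYP-D3(BJ)/def2-SVP in the gas phase.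

Which answer comes from a level that differs in both parts of its name? Here the step has a barrier of 58.5 kcal/mol in electronic energy above the minimum at the reactant end of the path at M06-2X/def2-TZVP//B3LYP-D3(BJ)/def2-SVP in the gas phase. As for the difference, going from B3LYP-D3(BJ)/def2-SVP to M06-2X/def2-TZVP//B3LYP-D3(BJ)/def2-SVP, in electronic energy in the gas phase, raises the barrier, counted from the minimum at the reactant end of the path, by 2.0 kcal/mol. Beside it stands a 27.9 kcal/mol reaction energy in electronic energy between the minima at the two ends of the path at M06-2X/def2-TZVP//B3LYP-D3(BJ)/def2-SVP in the gas phase.

One level is left, with the same basis set as the one just used. What does it make of the product end? It returns a 27.5 kcal/mol reaction energy in electronic energy between the minima at the two ends of the path at ωB97M-V/def2-TZVP//B3LYP-D3(BJ)/def2-SVP in the gas phase. And of the climb? The ring closure shows a barrier of 56.8 kcal/mol in electronic energy above the minimum at the reactant end of the path at ωB97M-V/def2-TZVP//B3LYP-D3(BJ)/def2-SVP in the gas phase. Against the geometry's own level, going from B3LYP-D3(BJ)/def2-SVP to ωB97M-V/def2-TZVP//B3LYP-D3(BJ)/def2-SVP, in electronic energy in the gas phase, moves the barrier, counted from the minimum at the reactant end of the path, by 0.3 kcal/mol, which counts as about the same.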